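In the step `COC[C:6](=[O:8])/[CH:1]=[C:4](/C)[O:9][C:7](C)=O>>COC/[C:6]([O:8][C:7](C)=O)=[CH:1]/[C:4](C)=[O:9]`, C6 is a ketone carbon: it carries the doubly bonded O8, a methoxymethyl group and C1. C1 bears one hydrogen and is doubly bonded to C4. C4 carries a methyl group and O9, and O9 is the ester oxygen of an acetate whose carbonyl carbon is C7. C7 in turn holds a methyl group and its own doubly bonded oxygen, which bears no label and keeps its bond in the drawn change. The double bond between C1 and C4 is drawn with C6 and O9 cis to each other, and three carbons, C6, C1 and C4, link O8 to O9. In the product, `COC/[C:6](=[CH:1]/[C:4](C)=[O:9])[O:8][C:7](C)=O`, C7 stands on O8: the acetyl group has passed from O9 to O8 along that chain. O8-C7 is the one new bond, and O9-C7 is the one bond lost. The double bonds change places along the chain as well. C6-C1 rises to a double bond and C4-O9 rises to a double bond, whereas O8-C6 drops to a single bond and C1-C4 drops to a single bond. C4 ends as a ketone carbon bearing the methyl group, and C6 as an alkene carbon bearing O8 and the methoxymethyl group, with O8 drawn cis to C4. Reactant and product are isomers of one kind: each has an acetate oxygen at one end of a three-carbon chain and a ketone oxygen at the other. They differ in whether the acetate end carries the methyl group, as in the reactant, or the methoxymethyl group, as in the product. How high is the barrier for this shift of the acetyl group?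

No structure was relaxed in a solvent: each number there rests on single points at the gas-phase geometries and is set against the gas phase; energies are electronic, at B3LYP-D3(BJ)/def2-SVP, the barrier counted from the minimum at the reactant end of the path; 0.5 kcal/mol or less counts as about the same. For this acetyl transfer the calculation finds a barrier of 13.2 kcal/mol in the gas phase. With the conductor-like model, acetonitrile leaves the barrier unchanged to the tenth of a kcal/mol; toluene leaves it unchanged to the tenth of a kcal/mol: both count as about the same as in the gas phase. With SMD, acetonitrile lowers the barrier by 0.6 kcal/mol; toluene lowers it by 0.5 kcal/mol: the second counts as about the same as in the gas phase. For acetonitrile SMD leaves the barrier 0.6 kcal/mol below the conductor-like model's, the larger of the two gaps between the models. Charges are IAO charges. The labelled atoms as drawn are the ketone oxygen O8 and its carbon C6, the alkene carbons C1 and C4, the ester oxygen O9 and the acetyl carbon C7, and the bonds that change at them are O8-C7, O9-C7, C6-C1, C4-O9, O8-C6 and C1-C4. The labelled atoms bear 0.14 e more charge, whatever its sign, at the transition state than at the reactant end of the path. Take 100 steps computed alike whose labelled atoms bear over 0.10 e more charge, signs aside, at the transition state: acetonitrile in the conductor-like model lowers the barrier in 64 of them, leaves it about the same in 21 and raises it in 15; this step is among the 21 with about the same barrier; in SMD acetonitrile lowers this step's barrier.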